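The step as drawn is `CC(=O)[N-:2][N+:9](C)=[CH2:8].CC(C)[C:7]#[CH:4]>>CC(=O)[N:2]1[N:9](C)[CH2:8][C:7](C(C)C)=[CH:4]1`. On the left, N2 has a negative formal charge, carries an acetyl group and is bonded to N9. N9 has a positive formal charge and carries a methyl group and the methylene carbon C8. In the alkyne, C7 carries the isopropyl group, and C4 is the terminal carbon with its one hydrogen.

As drawn, from left to right, this step is a 1,3-dipolar cycloaddition of an azomethine imine to an alkyne.

Which bonds change? Two bonds form, C8-C7 and N2-C4, and a five-membered ring closes with N2, N9, C8, C7 and C4 in it. C8-N9 drops to a single bond, and C7-C4 is drawn triple on the left and double on the right.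

Where do the structures come from? The saddle point and the minima on both sides were optimised at B3LYP-D3(BJ)/def2-SVP in the gas phase, and every other level here is a single point on those geometries. Two questions are open. What are the barrier and the reaction energy at the level of the geometry, and what do the other levels give for each?

Unless something else is named, an energy here is an electronic energy at B3LYP-D3(BJ)/def2-SVP in the gas phase and a barrier is counted from the separated molecules. For this step the calculation gives a barrier that comes to 8.7 kcal/mol in electronic energy above the separated molecules at B3LYP-D3(BJ)/def2-SVP in the gas phase. Between its two sides stands a reaction energy of -64.0 kcal/mol in electronic energy between the separate, relaxed molecules of the two sides at B3LYP-D3(BJ)/def2-SVP in the gas phase.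

What does M06-2X/6-31G(d) give on those geometries? The saddle point of the step carries a barrier that comes to 11.3 kcal/mol in electronic energy above the separated molecules at M06-2X/6-31G(d)//B3LYP-D3(BJ)/def2-SVP in the gas phase. For the two sides there is a reaction energy of -66.6 kcal/mol in electronic energy between the separate, relaxed molecules of the two sides at M06-2X/6-31G(d)//B3LYP-D3(BJ)/def2-SVP in the gas phase. With B3LYP-D3(BJ)/def2-SVP as the reference, M06-2X/6-31G(d)//B3LYP-D3(BJ)/def2-SVP gives a barrier, counted from the separated molecules, that is 2.6 kcal/mol higher, in electronic energy in the gas phase.

And M06-2X/def2-TZVP, with the second basis set of that name? Here the step has a barrier that comes to 14.4 kcal/mol in electronic energy above the separated molecules at M06-2X/def2-TZVP//B3LYP-D3(BJ)/def2-SVP in the gas phase. Its two sides come out with a reaction energy of -59.4 kcal/mol in electronic energy between the separate, relaxed molecules of the two sides at M06-2X/def2-TZVP//B3LYP-D3(BJ)/def2-SVP in the gas phase. With B3LYP-D3(BJ)/def2-SVP as the reference, M06-2X/def2-TZVP//B3LYP-D3(BJ)/def2-SVP gives a barrier, counted from the separated molecules, that is 5.7 kcal/mol higher, in electronic energy in the gas phase.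

Next comes PBE0-D3(BJ)/def2-SVP. The step now shows a barrier that comes to 7.8 kcal/mol in electronic energy above the separated molecules at PBE0-D3(BJ)/def2-SVP//B3LYP-D3(BJ)/def2-SVP in the gas phase. The two sides stand at a reaction energy of -73.4 kcal/mol in electronic energy between the separate, relaxed molecules of the two sides at PBE0-D3(BJ)/def2-SVP//B3LYP-D3(BJ)/def2-SVP in the gas phase. With B3LYP-D3(BJ)/def2-SVP as the reference, PBE0-D3(BJ)/def2-SVP//B3LYP-D3(BJ)/def2-SVP moves the barrier, counted from the separated molecules, by no more than 0.9 kcal/mol, in electronic energy in the gas phase: the two values count as about the same.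

What of PBE0-D3(BJ)/def2-TZVP? On these geometries the step has a barrier that comes to 10.8 kcal/mol in electronic energy above the separated molecules at PBE0-D3(BJ)/def2-TZVP//B3LYP-D3(BJ)/def2-SVP in the gas phase. For its two sides the calculation shows a reaction energy of -66.2 kcal/mol in electronic energy between the separate, relaxed molecules of the two sides at PBE0-D3(BJ)/def2-TZVP//B3LYP-D3(BJ)/def2-SVP in the gas phase. With B3LYP-D3(BJ)/def2-SVP as the reference, PBE0-D3(BJ)/def2-TZVP//B3LYP-D3(BJ)/def2-SVP gives a barrier, counted from the separated molecules, that is 2.1 kcal/mol higher, in electronic energy in the gas phase.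

One level remains, ωB97X-D/6-311+G(d,p). The saddle point of the step carries a barrier that comes to 13.6 kcal/mol in electronic energy above the separated molecules at ωB97X-D/6-311+G(d,p)//B3LYP-D3(BJ)/def2-SVP in the gas phase. Its two sides come out with a reaction energy of -63.8 kcal/mol in electronic energy between the separate, relaxed molecules of the two sides at ωB97X-D/6-311+G(d,p)//B3LYP-D3(BJ)/def2-SVP in the gas phase. With B3LYP-D3(BJ)/def2-SVP as the reference, ωB97X-D/6-311+G(d,p)//B3LYP-D3(BJ)/def2-SVP gives a barrier, counted from the separated molecules, that is 4.9 kcal/mol higher, in electronic energy in the gas phase.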